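The bonds to be made and broken carry their atom labels in the reaction as drawn: `Fc1ccccc1[N+:5]([CH-:1][CH:2]=[CH2:3])=[CH2:8]>>Fc1ccccc1[N:5]1[CH:1]=[CH:2][CH2:3][CH2:8]1`. The step drawn here, read from left to right, is a 1,5-electrocyclisation of a C-vinyl azomethine ylide. The reactant is an open chain of five atoms in the order C3, C2, C1, N5, C8, with a methylene group at each end. C3 is doubly bonded to C2, and C8 is doubly bonded to N5; C1 stands between the two double bonds, singly bonded to C2 and to N5. C1 and C2 each carry one hydrogen. As drawn, C1 bears a formal negative charge and its neighbour N5 a formal positive charge, so the molecule is neutral overall. The third substituent on N5 is a benzene ring with a fluorine atom on the ring carbon next to the one attached to N5. None of the bonds in this aryl group changes, and no hydrogen changes its place. In the reactant, C3 and C8 are not bonded to each other. C8-C3 forms, joining the two ends of the chain. N5-C8 drops to a single bond, C2-C3 drops to a single bond, and C1-C2 rises to a double bond. No bond breaks outright. What is new in the product is a five-membered ring of N5, C1, C2, C3 and C8, with its one double bond between C1 and C2. N5 now bears no formal charge and has three single bonds, to C1, to C8 and to the aryl group. On geometries from B3LYP-D3(BJ)/def2-SVP throughout: electronic energies in the gas phase, with barriers from the reactant at its lowest located minimum. This step's barrier is 8.7 kcal/mol at B3LYP-D3(BJ)/def2-SVP and 9.8 kcal/mol at B3LYP-D3(BJ)/def2-TZVP: it moves by +1.1 kcal/mol. That move has a median of +0.5 kcal/mol in its class (93 steps computed alike) and runs from +0.3 kcal/mol to +1.0 kcal/mol in eight of ten: this step lies over the upper end of that span. Between B3LYP-D3(BJ)/def2-SVP and B3LYP-D3(BJ)/def2-TZVP the class's median move is small, +0.5 kcal/mol: on a next step of this class computed alike it is the allowance that counts: 0.5 kcal/mol around the barrier at B3LYP-D3(BJ)/def2-SVP with the median added, as in eight of ten or more of these steps. For this step the sum did not come within the allowance: 9.2 kcal/mol, 0.6 kcal/mol from its barrier at B3LYP-D3(BJ)/def2-TZVP; with nothing added the two barriers lie 1.1 kcal/mol apart; this step is one of the 93 steps counted.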